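`COC(=O)[C:9](C#N)=[N+:6]=[N-:3].FC(F)(F)[C:7]#[CH:1]`

Let us draw the ring in which the bonds change: at the saddle point the reacting atoms C9, N6, N3, C1 and C7 form a ring of five atoms, with the ester carbonyl group s-cis to the reacting C9-N6 double bond. The whole step on the board is `COC(=O)[C:9](C#N)=[N+:6]=[N-:3].FC(F)(F)[C:7]#[CH:1]>>COC(=O)[C@@:9]1(C#N)[N:6]=[N:3][CH:1]=[C:7]1C(F)(F)F`.

We read the partners off the drawing. In `COC(=O)[C:9](C#N)=[N+:6]=[N-:3]` the carbon C9 carries the ester group and the cyano group and is tied to N6, which bears the formal positive charge; the terminal N3 bears the negative one. In `FC(F)(F)[C:7]#[CH:1]` the carbon C7 holds the trifluoromethyl group and C1 holds the hydrogen. Two bonds form: C9-C7 closes between the two substituted carbons, and N3-C1 closes at the other end. Inside the first partner, C9-N6 drops to a single bond. The alkyne's C7-C1 is a triple bond at the start and a double bond in `COC(=O)[C@@]1(C#N)N=NC=C1C(F)(F)F`.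

The saddle point and the minima on both sides are optimised at B3LYP-D3(BJ)/def2-SVP in the gas phase. Each further level is a single point on those same structures. So we have questions for the board. How high is the barrier at the level that found the geometries? What do the other levels make of it? And what does each say about the reaction energy?

Here we fix our convention: unless something else is named, an energy here is an electronic energy at B3LYP-D3(BJ)/def2-SVP in the gas phase, and a barrier is counted from the separated molecules.

For the climb to the saddle point, on the geometries optimised at B3LYP-D3(BJ)/def2-SVP, the saddle point's and those of the minima on both sides, the barrier in electronic energy above the separated molecules in the gas phase comes to 13.7 kcal/mol at B3LYP-D3(BJ)/def2-SVP, 12.0 kcal/mol at B3LYP-D3(BJ)/6-31G(d) and 16.2 kcal/mol at M06-2X/6-31G(d).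

Now the other side of the step. The geometry's own level yields a reaction energy in electronic energy between the separate, relaxed molecules of the two sides at B3LYP-D3(BJ)/def2-SVP in the gas phase that comes to -42.1 kcal/mol. With the other basis set we get a reaction energy in electronic energy between the separate, relaxed molecules of the two sides at B3LYP-D3(BJ)/6-31G(d)//B3LYP-D3(BJ)/def2-SVP in the gas phase that comes to -45.7 kcal/mol. The third level in our list returns a reaction energy in electronic energy between the separate, relaxed molecules of the two sides at M06-2X/6-31G(d)//B3LYP-D3(BJ)/def2-SVP in the gas phase that comes to -46.7 kcal/mol.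

Then the differences in the barrier against the geometry's own level, in the same order. For the second level, going from B3LYP-D3(BJ)/def2-SVP to B3LYP-D3(BJ)/6-31G(d)//B3LYP-D3(BJ)/def2-SVP, in electronic energy in the gas phase, lowers the barrier, counted from the separated molecules, by 1.6 kcal/mol. For the third, going from B3LYP-D3(BJ)/def2-SVP to M06-2X/6-31G(d)//B3LYP-D3(BJ)/def2-SVP, in electronic energy in the gas phase, raises the barrier, counted from the separated molecules, by 2.5 kcal/mol.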